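The cyclopentyl member is `C[C:6]#[CH:8].C1CCC([S:7][OH:1])C1>>C/[CH:6]=[CH:8]/[S@:7](C1CCCC1)=[O:1]`, and the 3-pyridyl member is `C[C:6]#[CH:8].c1cncc([S:7][OH:1])c1>>C/[CH:6]=[CH:8]/[S@@:7](c1cccnc1)=[O:1]`. Each of the two reactions drawn here, read from left to right, is a syn addition of a sulfenic acid to an alkyne over five centres, giving the vinyl sulfoxide.

The single change between the two structures is the group on S7: a cyclopentyl ring in the cyclopentyl member, a 3-pyridyl ring in the 3-pyridyl member. The cyclopentyl ring is a saturated carbocycle of five atoms. The 3-pyridyl ring is a pyridine ring of six atoms, attached through its carbon at position three, with one ring carbon between that carbon and the ring nitrogen. Each member starts from two molecules. One is propyne, the same alkyne in each, with the methyl group on C6 and the terminal hydrogen on C8. The other is a sulfenic acid, in which S7 carries the varied group and O1, and O1 carries H1. In the same step of each member, C6-H1 forms, C8-S7 forms and O1-H1 breaks, so H1 passes from O1 to C6. The triple bond between C6 and C8 becomes a double bond, and the sulfur-oxygen single bond is drawn double in the product. The varied group is attached directly to S7, a reacting atom, the one at which C8-S7 forms. The products are vinyl sulfoxides in which S7 bears O1, the varied group and C8, and C6 bears the former H1 and the methyl group.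

Either member's barrier starts from the separated molecules; gaps of 1.0 kcal/mol or less are left uncalled; no structure is optimised anew in the solvent model: the geometries are the gas-phase ones; the numbers compared are electronic energies at B3LYP-D3(BJ)/def2-SVP. For the cyclopentyl member the barrier in the gas phase is 11.1 kcal/mol, for the 3-pyridyl member it is 12.3 kcal/mol; the cyclopentyl member's is the lower by 1.2 kcal/mol. The cyclopentyl member comes to a barrier of 13.0 kcal/mol in a conductor-like polarizable continuum model of toluene, the 3-pyridyl member to one of 14.1 kcal/mol: the two lie 1.1 kcal/mol apart, and the cyclopentyl member has the lower barrier. From the gas phase to the conductor-like model of toluene the cyclopentyl member's barrier moves by +1.9 kcal/mol and the 3-pyridyl member's by +1.8 kcal/mol; the 3-pyridyl member's barrier less the cyclopentyl member's makes a gap of +1.2 kcal/mol before the change and of +1.1 kcal/mol after, a move of 0.1 kcal/mol. Among 212 counted pairs that 169 reactions of the class form, a single barrier moves by a median of 1.7 kcal/mol, the gap of a pair by a median of 0.2 kcal/mol, signs left aside; eight of ten gaps stay within 0.4 kcal/mol; of the 99 pairs whose gap is called in the gas phase, the order in the conductor-like model of toluene is the same in 94, the reverse in none and too close to call in 5; the count takes in this pair too. If a further pair of this class is in question, the gap in the gas phase carries over to the conductor-like model of toluene as it is, within 0.4 kcal/mol in eight cases of ten; a barrier by itself moves by 1.7 kcal/mol in the median, at least twice as far as a gap (0.2 kcal/mol); how true the continuum model is lies outside these numbers. This pair's gap moves by 0.1 kcal/mol, within the allowance of 0.4 kcal/mol; the cyclopentyl member has the lower barrier in the gas phase and in the conductor-like model of toluene alike: the order holds.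

How often such an estimate holds was counted on some computed cases of the class; for further cases it may hold less often.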